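`C[Si:8](C)(C)[N:7](C1CC1)[CH:5]=[O:9]`

The single change between the two structures is the group on N7: a cyclopropyl group in one member, a 4-cyanophenyl group in the other. The cyclopropyl member reacts as `C[Si:8](C)(C)[N:7](C1CC1)[CH:5]=[O:9]>>C[Si:8](C)(C)[O:9]/[CH:5]=[N:7]/C1CC1`, and the 4-cyanophenyl member as `C[Si:8](C)(C)[N:7](c1ccc(C#N)cc1)[CH:5]=[O:9]>>C[Si:8](C)(C)[O:9]/[CH:5]=[N:7]/c1ccc(C#N)cc1`.

What does each group consist of? The cyclopropyl group is a ring of three carbons. The 4-cyanophenyl group is a benzene ring of six carbons, with a cyano group opposite its point of attachment. Everything else is shared: the three methyl groups on Si8, and the formyl unit of C5 and O9.

Where does the change sit relative to the reacting atoms? Each group is attached directly to N7, an atom that loses a bond in this step. The silicon moves from nitrogen to oxygen: Si8-O9 forms and Si8-N7 breaks. In the same step, N7-C5 rises to a double bond and C5-O9 drops to a single bond. The exchanged group therefore stands on a reacting atom, and three questions are open. What happens to the barrier? What happens to the breaking bond and to the forming bond at the transition state? Where does each step end?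

The barrier comes before the bonds. Energies are given in electronic energy at ωB97M-V/def2-TZVP//B3LYP-D3(BJ)/def2-SVP in the gas phase, unless something else is named, and a barrier is counted from the reactant at its lowest located minimum. Across this pair of groups, from the 4-cyanophenyl member to the cyclopropyl member the barrier in electronic energy above the reactant at its lowest located minimum at ωB97M-V/def2-TZVP//B3LYP-D3(BJ)/def2-SVP in the gas phase goes up by 1.1 kcal/mol, from 18.2 kcal/mol to 19.3 kcal/mol.

The next question concerns the transition states. The exchanged group is attached to N7. The bond to ask about now is Si8-N7, the one that breaks. How long is it in each member, and how far have the two bonds at silicon changed? Bond orders are Wiberg bond orders in the IAO basis, at B3LYP-D3(BJ)/def2-SVP. In the calculation, the two members are about the same in the Si8-N7 distance, the mean share of their change in bond order that the two forming and breaking bonds have made and the synchronicity, all at the transition state. On the place of the saddle point along the path, the transition state is central in both members.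

That leaves the other bond at silicon. Si8-O9 is the bond that forms, and it links silicon to the oxygen of the formyl unit. How long is it at the saddle point? The optimised structures answer this: Si8-O9 at the transition state of the cyclopropyl member, 2.00 Å, is shorter than that bond at the transition state of the 4-cyanophenyl member, 2.06 Å.

Where does each step end, once the silicon sits on oxygen and the new double bond stands between C5 and N7? For the two sides of the reaction, the reaction energy in electronic energy between the separate, relaxed molecules of the two sides at ωB97M-V/def2-TZVP//B3LYP-D3(BJ)/def2-SVP in the gas phase for the 4-cyanophenyl member, -0.7 kcal/mol, is lower than that for the cyclopropyl member, 1.0 kcal/mol.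

One more pair of numbers remains, taken from the method that supplied the geometries. How do the two barriers stand there? In that calculation, the barrier in electronic energy above the reactant at its lowest located minimum at B3LYP-D3(BJ)/def2-SVP in the gas phase for the cyclopropyl member, 21.6 kcal/mol, is higher than that for the 4-cyanophenyl member, 19.6 kcal/mol.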